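Bonds to make in `[N-:8]=[N+:6]=[O:9].CC(C)O[CH:5]=[CH2:7]>>CC(C)O[C@@H:5]1[O:9][N:6]=[N:8][CH2:7]1`: O9-C5 and N8-C7. As drawn, from left to right, this step is a 1,3-dipolar cycloaddition of nitrous oxide to an alkene. Nothing is cut outright: O9-N6 drops to a single bond, and C5-C7 drops to a single bond. The left side has two molecules. Nitrous oxide is the open chain N8, N6, O9, drawn with a formal minus on N8, a formal plus on N6 and no charge on the end atom O9. The alkene is isopropyl vinyl ether: C5 carries one hydrogen and the oxygen of the isopropoxy group, and C7 is a methylene end. The right side is one molecule, neutral as drawn, with a five-membered ring of C5, O9, N6, N8 and C7, its double bond between N6 and N8. C5 now holds O9, C7, the isopropoxy oxygen and one hydrogen, and is drawn with a defined configuration. Reaction energies are differences between the separate, relaxed molecules of the two sides; the comparison is of electronic energies in the gas phase; the geometries come from B3LYP-D3(BJ)/def2-SVP and stay the same at both levels. At B3LYP-D3(BJ)/def2-SVP this step's reaction energy is -10.9 kcal/mol; at ωB97M-V/def2-TZVP it is -15.7 kcal/mol; the shift is -4.8 kcal/mol. Among the 284 steps counted for this class, the median shift is -4.8 kcal/mol, with eight of ten between -6.0 kcal/mol and -3.9 kcal/mol; among those counted, this step lies inside that span. For a further step of this class, the reaction energy at ωB97M-V/def2-TZVP is estimated as the one at B3LYP-D3(BJ)/def2-SVP less 4.8 kcal/mol, with a margin of 1.2 kcal/mol, as far as that span reaches from the median; what the margin covers is the shift's spread among the counted steps, not the error of either level. On this step -10.9 kcal/mol less 4.8 kcal/mol gives -15.7 kcal/mol, which is the value computed at ωB97M-V/def2-TZVP to the tenth; without the median shift the two values lie 4.8 kcal/mol apart.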